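`O=C(C(F)(F)F)[C:1]#[N+:9][S-:5].CN(c1ccccc1)[C:7]#[N:3]`

As drawn, the reacting carbon C1 carries a carbonyl group that bears a trifluoromethyl group, and the reacting carbon C7 carries an amino nitrogen that bears a methyl and a phenyl group: `O=C(C(F)(F)F)[C:1]#[N+:9][S-:5].CN(c1ccccc1)[C:7]#[N:3]>>CN(c1ccccc1)[c:7]1[s:5][n:9][c:1](C(=O)C(F)(F)F)[n:3]1`. As drawn, from left to right, this step is a 1,3-dipolar cycloaddition of a nitrile sulfide to a cyano group. The nitrile sulfide `O=C([C:1]#[N+:9][S-:5])C(F)(F)F` offers the chain C1, N9, S5: C1 is triple-bonded to N9, N9 bears a formal positive charge, and the terminal atom S5 bears a formal negative charge and is bonded to N9 alone. In `CN([C:7]#[N:3])c1ccccc1`, C7 is triple-bonded to the terminal atom N3, and neither of these two atoms has a formal charge. Two bonds form between the molecules: C1-N3 joins the carbon end of the chain to the nitrogen of the cyano group, and S5-C7 joins the sulfur end to the cyano carbon. C1-N9 and N3-C7 are triple bonds in the reactants; in a Kekulé drawing of the product, each drops to a double bond. The new bonds close the five-membered ring of `CN(c1ccccc1)[c:7]1[n:3][c:1](C(=O)C(F)(F)F)[n:9][s:5]1`, which has no formal charges: N3 now stands between C1 and C7, and S5 between N9 and C7. In the steps of this class two molecules meet at the saddle point; either barrier is a height above the separated molecules; energies, harmonic frequencies and geometries are from B3LYP-D3(BJ)/def2-SVP, gas phase. No vibration is ever at rest; what all of them keep at absolute zero is the zero-point energy, and its change enters the barrier. This step shows 2.9 kcal/mol as electronic barrier and 3.4 kcal/mol with zero-point energy, hence a correction of +0.5 kcal/mol. The class is counted over 38 steps: their median correction is +0.9 kcal/mol, and four in five of them fall between +0.6 kcal/mol and +1.3 kcal/mol; the step told here lies under that range. To estimate a further step of this class, add 0.9 kcal/mol to its electronic barrier and expect to be within 0.4 kcal/mol, as for at least four in five counted steps. Applied here the rule yields 3.8 kcal/mol, the calculation 3.4 kcal/mol; that leaves 0.4 kcal/mol, which is inside the margin; the margin is the greater distance from the median to an end of the range, so a step past the end nearer the median may still fall inside it.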